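`C[CH2:6][OH:7].COc1ccccc1[C:4](C(F)F)=[O:8]>>C[CH:6]=[O:7].COc1ccccc1[C@H:4](C(F)F)[OH:8]`

`C[CH2:6][OH:7].N#Cc1ccc([C:4](C(F)F)=[O:8])cc1>>C[CH:6]=[O:7].N#Cc1ccc([C@H:4](C(F)F)[OH:8])cc1`

The two reactions drawn here belong to one class: read from left to right, each is an uncatalysed transfer of two hydrogens from an alcohol to a carbonyl group.

The 2-methoxyphenyl member and the 4-cyanophenyl member differ in one group: the aromatic ring on C4. In the 2-methoxyphenyl member, a methoxy group sits on the ring carbon neighbouring the one joined to C4. In the 4-cyanophenyl member, a cyano group sits on the ring carbon opposite the one joined to C4.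

The rest of the drawing is common to both. The alcohol is ethanol: C6 is its oxygen-bearing carbon and carries H6 and O7, and O7 carries H7. The other partner is a ketone: C4 is the carbonyl carbon, double-bonded to O8, and it also carries a difluoromethyl group.

Two bonds form, H6-C4 and H7-O8. Two bonds break, H6-C6 and O7-H7. C6-O7 rises to a double bond, and C4-O8 drops to a single bond.

The changed ring is attached directly to C4, an atom that gains a bond, so it stands next to the reacting atoms. The methoxy and cyano groups stand further off, and none of their bonds forms or breaks.

Ethanol becomes acetaldehyde in each member. Each ketone becomes a secondary alcohol, with C4 now carrying the former H6, the hydroxyl group of O8 and the former H7, the difluoromethyl group and the ring of its member.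

Two barriers that lie 1.0 kcal/mol or less apart count as too close to call; every barrier below is an electronic energy in the gas phase; each structure is the one optimised at B3LYP-D3(BJ)/def2-SVP, whatever the level of its energy; either member's barrier starts from the separated molecules.

At B3LYP-D3(BJ)/def2-SVP, the 2-methoxyphenyl member has a barrier of 15.9 kcal/mol and the 4-cyanophenyl member one of 17.3 kcal/mol; between the two lies a gap of 1.4 kcal/mol, the 2-methoxyphenyl member being the lower.

The 2-methoxyphenyl member comes to a barrier of 22.2 kcal/mol at B3LYP-D3(BJ)/def2-TZVP, the 4-cyanophenyl member to one of 23.2 kcal/mol; with 1.0 kcal/mol between the two, the barriers are too close to call.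

Going from B3LYP-D3(BJ)/def2-SVP to B3LYP-D3(BJ)/def2-TZVP, the barrier of the 2-methoxyphenyl member moves by +6.3 kcal/mol, that of the 4-cyanophenyl member by +5.9 kcal/mol; taken as the 4-cyanophenyl member's barrier less the 2-methoxyphenyl member's, the gap is +1.4 kcal/mol at B3LYP-D3(BJ)/def2-SVP and +1.0 kcal/mol at B3LYP-D3(BJ)/def2-TZVP, a move of 0.4 kcal/mol.

Across 271 counted pairs of 267 reactions in this class, by size, the median move is 5.6 kcal/mol for a barrier and 0.4 kcal/mol for a gap, and eight gaps of ten move by 0.8 kcal/mol or less; where the gap is called at B3LYP-D3(BJ)/def2-SVP, in 163 pairs, the order holds at B3LYP-D3(BJ)/def2-TZVP in 129, turns in none and is too close to call in 34; this pair is one of those counted.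

With a further pair of the class in view, the gap at B3LYP-D3(BJ)/def2-SVP stands for the gap at B3LYP-D3(BJ)/def2-TZVP, give or take 0.8 kcal/mol in eight cases of ten; a single barrier is another matter: its median move, 5.6 kcal/mol, is at least twice the gap's, 0.4 kcal/mol; these numbers leave aside how near either level comes to the truth.

This pair's gap moves by 0.4 kcal/mol, within the allowance of 0.8 kcal/mol; the pair's order, called at B3LYP-D3(BJ)/def2-SVP, comes too close to call at B3LYP-D3(BJ)/def2-TZVP.

How often such an estimate holds was counted on some computed cases of the class; for further cases it may hold less often.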